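Frontier orbital energies are where I start on `[CH:4]#[N+:9][NH-:7].COC[C:1]#[N:8]>>COC[c:1]1[nH:7][n:9][cH:4][n:8]1`. Partner A is `[CH:4]#[N+:9][NH-:7]`, which bears C4, N7 and N9, and partner B is `COC[C:1]#[N:8]`, which bears C1 and N8. The orbital ladder has the HOMO of partner A at -6.5 eV at B3LYP-D3(BJ)/def2-SVP and the LUMO of partner A at -0.7 eV at B3LYP-D3(BJ)/def2-SVP. Across from these stand the HOMO of partner B at -8.0 eV at B3LYP-D3(BJ)/def2-SVP and the LUMO of partner B at 0.1 eV at B3LYP-D3(BJ)/def2-SVP. Pairing each filled orbital with the other molecule's empty one gives two crossings, and which one is tighter? The gap from the HOMO of partner A to the LUMO of partner B at B3LYP-D3(BJ)/def2-SVP, 6.6 eV, is smaller than the gap from the HOMO of partner B to the LUMO of partner A at B3LYP-D3(BJ)/def2-SVP, 7.3 eV.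

The step drawn here, read from left to right, is a 1,3-dipolar cycloaddition of a nitrile imine to a nitrile.

Now the drawing. In partner A, C4 carries a hydrogen and a triple bond to N9, N9 carries the positive formal charge, and N7, joined to N9, carries a hydrogen and the negative formal charge. In partner B, C1 is triply bonded to N8, and the methylene on C1 holds the methoxy group. Two bonds form, C4-N8 and N7-C1, so C1, N7, N9, C4 and N8 end up as a ring of five atoms in the product. What happens to the bonds already there, and how far do the new ones get at the saddle point?

Charges are IAO charges and bond orders are Wiberg bond orders in the IAO basis, at B3LYP-D3(BJ)/def2-SVP. The optimised transition state has 2.09 Å for C4-N8 and 2.31 Å for N7-C1 at the transition state. C4-N8 has made 22% of its change in bond order, and N7-C1 has made 16% of its change in bond order. Among the bonds already present, the structure shows a bond order of 1.44 for N9-N7, a bond order of 2.10 for C4-N9 and a bond order of 2.63 for N8-C1. Where does that put the saddle point on the way from reactants to product? This is an early transition state, and the path has a single stage.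

Does either partner hand over electrons by this point? The transition state shows a net charge of 0.01 e on partner A at the transition state and a net charge of -0.01 e on partner B at the transition state.

On to energies. Energies are given in electronic energy with zero-point energy at ωB97M-V/def2-TZVP//B3LYP-D3(BJ)/def2-SVP in the gas phase, unless something else is named, and a barrier is counted from the separated molecules. What does it cost to bend each partner into shape? The electronic distortion energy of partner A at B3LYP-D3(BJ)/def2-SVP in the gas phase, 15.2 kcal/mol, is larger than that of partner B, 2.4 kcal/mol. Set beside that stands an electronic interaction energy of -13.1 kcal/mol between the two distorted partners at the transition state at B3LYP-D3(BJ)/def2-SVP in the gas phase.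

How high is the step? The climb comes out as a barrier in electronic energy with zero-point energy above the separated molecules at ωB97M-V/def2-TZVP//B3LYP-D3(BJ)/def2-SVP in the gas phase that comes to 8.5 kcal/mol. And where does it end? The step closes with a reaction energy of -80.0 kcal/mol in electronic energy with zero-point energy between the separate, relaxed molecules of the two sides at ωB97M-V/def2-TZVP//B3LYP-D3(BJ)/def2-SVP in the gas phase.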